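`N[N:7](N[C:6](O)=[O:9])[C:5](=O)O`

Note to self, ring of four atoms at the saddle point: N7, C5, O9 and C6, in that order round the ring. The step as drawn: `N[N:7](N[C:6](O)=[O:9])[C:5](=O)O>>N[N:7]1N[C@:6]1(O)[O:9][C:5](=O)O`. In this step a carbon-nitrogen bond forms, a carbon-oxygen bond forms, a carbon-nitrogen bond breaks and a carbon-oxygen double bond becomes a single bond; the steps of its class, steps that start from one molecule, taken from two public data sets and computed anew, all share this pattern of bonds between the same elements. The sorting looks at the changing bonds and at which of them share an atom, at nothing beyond in the molecule; the members hold up to 9 non-hydrogen atoms.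

Reactant: an open chain of three nitrogens, with no ring and no formal charge anywhere. The end of the chain is an amino group. N7 is the middle nitrogen, carries no hydrogen and bears the carbon C5. The third nitrogen has one hydrogen and bears the carbon C6. Each of C5 and C6 has a nitrogen, a carbonyl oxygen and a hydroxyl group on it, and the carbonyl oxygen on C6 is O9. The acid carbons therefore stand on neighbouring nitrogens.

Now the labelled bonds. N7-C6 forms. C5-O9 forms. N7-C5 breaks. C6-O9 drops to a single bond.

The product holds a three-membered ring of N7, C6 and the nitrogen with one hydrogen. N7 now bears the amino group and its two ring bonds. C6 is a stereocentre, with hydroxyl and O9 on it beside its two ring bonds. O9 now bridges C6 and C5, and C5 carries O9 where it had N7.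

In this class one molecule passes through the saddle point; level, geometries and harmonic frequencies: B3LYP-D3(BJ)/def2-SVP, gas phase; both barriers count from the minimum at the reactant end of the path. No vibration is ever at rest; what all of them keep at absolute zero is the zero-point energy, and its change enters the barrier. -3.0 kcal/mol: that is the correction of this step, whose barrier is 82.4 kcal/mol in electronic energy and 79.4 kcal/mol with zero-point energy. -1.8 kcal/mol is the median correction over 104 of the class's steps, and -3.2 kcal/mol to -0.8 kcal/mol holds four in five of them; the step told here lies inside that range. A margin of 1.4 kcal/mol around the electronic barrier less 1.8 kcal/mol took in at least four in five of these steps: keep it for a further step. 82.4 kcal/mol less 1.8 kcal/mol leaves 80.6 kcal/mol; computed: 79.4 kcal/mol; the gap, 1.2 kcal/mol, lies inside the margin.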